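The bonds that have to change can be read straight from `C[CH2:9][C:5](=O)O.[H]/[N:3]=[N:1]\[H]>>C[CH3:9].O=[CH:5]O.[N:3]#[N:1]`: C9-H1 and C5-H3 form, and N1-H1, N3-H3 and C9-C5 break. Each hydrogen of `[H]/[N:3]=[N:1]\[H]` finds a new partner on the right-hand side: H1 ends up on the methylene carbon C9, and H3 ends up on the carboxyl carbon C5. The acid `C[CH2:9][C:5](=O)O` comes apart into `C[CH3:9]`, which keeps C9, and `O=[CH:5]O`, which keeps C5. The two nitrogens stay joined and leave as `[N:3]#[N:1]`, drawn with a triple bond. All of this belongs to one step. At its saddle point the reacting atoms, C9, H1, N1, N3, H3 and C5, form a ring of six atoms.

That saddle point and the minima on both sides were optimised at B3LYP-D3(BJ)/def2-SVP. Every other level named here is a single point on those geometries. Anyone planning around a step like this wants two plain answers. How high is the barrier at the level that found the structures? And how far apart do the numbers lie from one level to the next?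

Energies are given in electronic energy at B3LYP-D3(BJ)/def2-SVP in the gas phase, unless something else is named, and a barrier is counted from the separated molecules. The calculation gives this step a 54.8 kcal/mol barrier in electronic energy above the separated molecules at B3LYP-D3(BJ)/def2-SVP in the gas phase. Staying with that basis set, the first single point comes out as a 59.4 kcal/mol barrier in electronic energy above the separated molecules at B3LYP/def2-SVP//B3LYP-D3(BJ)/def2-SVP in the gas phase. Two levels with another basis set come next. One of them yields a 64.7 kcal/mol barrier in electronic energy above the separated molecules at M06-2X/def2-TZVP//B3LYP-D3(BJ)/def2-SVP in the gas phase. The remaining one has a 66.1 kcal/mol barrier in electronic energy above the separated molecules at ωB97M-V/def2-TZVP//B3LYP-D3(BJ)/def2-SVP in the gas phase.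

What about the two sides of the reaction, the starting pair against the three products? For the optimised structures themselves there is a reaction energy in electronic energy between the separate, relaxed molecules of the two sides at B3LYP-D3(BJ)/def2-SVP in the gas phase that comes to -48.4 kcal/mol. The single point on that basis set brings a reaction energy in electronic energy between the separate, relaxed molecules of the two sides at B3LYP/def2-SVP//B3LYP-D3(BJ)/def2-SVP in the gas phase that comes to -51.2 kcal/mol. Next stands a reaction energy in electronic energy between the separate, relaxed molecules of the two sides at M06-2X/def2-TZVP//B3LYP-D3(BJ)/def2-SVP in the gas phase that comes to -53.0 kcal/mol. The remaining level closes the series with a reaction energy in electronic energy between the separate, relaxed molecules of the two sides at ωB97M-V/def2-TZVP//B3LYP-D3(BJ)/def2-SVP in the gas phase that comes to -51.8 kcal/mol.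

That leaves the barriers, each held against the number from the level that found the structures, in the order used above. In the calculation, set against B3LYP-D3(BJ)/def2-SVP, B3LYP/def2-SVP//B3LYP-D3(BJ)/def2-SVP raises the barrier, counted from the separated molecules, by 4.6 kcal/mol, both in electronic energy in the gas phase. Taking the next level, set against B3LYP-D3(BJ)/def2-SVP, M06-2X/def2-TZVP//B3LYP-D3(BJ)/def2-SVP raises the barrier, counted from the separated molecules, by 9.9 kcal/mol, both in electronic energy in the gas phase. And for the remaining one, set against B3LYP-D3(BJ)/def2-SVP, ωB97M-V/def2-TZVP//B3LYP-D3(BJ)/def2-SVP raises the barrier, counted from the separated molecules, by 11.3 kcal/mol, both in electronic energy in the gas phase.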